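`COC(=O)[CH:7]=[N+:5]=[N-:4].CC(C)N(C)[C:1]#[N:3]`

What barrier does this step have at each level of theory, and how far does the number differ from level to level?

The ring of five reacting atoms at the saddle point, C7, N5, N4, N3 and C1, belongs to this step: `COC(=O)[CH:7]=[N+:5]=[N-:4].CC(C)N(C)[C:1]#[N:3]>>COC(=O)[C@H:7]1[N:5]=[N:4][N:3]=[C:1]1N(C)C(C)C`. As drawn, from left to right, this step is a 1,3-dipolar cycloaddition of a diazo compound to a cyano group.

C7 carries the ester group and a hydrogen, and it is bonded to N5, which is bonded to the terminal N4. In the other molecule, C1 is bonded to N3 through a triple bond and to an amino nitrogen that bears a methyl and an isopropyl group. Joining the two ends closes the ring: C7-C1 forms and N4-N3 forms, two new bonds in the same step. C7-N5 drops to a single bond, and C1-N3 is a double bond in the product.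

The saddle point and the minima on both sides were optimised at B3LYP-D3(BJ)/def2-SVP in gas phase, and every other level is a single point on those structures. The saddle point is s-trans: the non-reacting carbonyl group on C7 has its oxygen on the side of its bond to C7 away from the double bond C7-N5. How high is the barrier on these structures at each level? And what does each level give for the whole step?

What follows is electronic energy at B3LYP-D3(BJ)/def2-SVP in the gas phase, with each barrier counted from the separated molecules, wherever nothing else is named. On its own structures, the step has a 20.9 kcal/mol barrier at B3LYP-D3(BJ)/def2-SVP in the gas phase, in electronic energy, above the separated molecules. The first single point yields a 23.5 kcal/mol barrier at M06-2X/6-31G(d)//B3LYP-D3(BJ)/def2-SVP in the gas phase, in electronic energy, above the separated molecules. The second single point yields a 25.4 kcal/mol barrier at ωB97M-V/def2-TZVP//B3LYP-D3(BJ)/def2-SVP in the gas phase, in electronic energy, above the separated molecules.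

Now the whole step, from the two reactants to the product. The optimised minima give a reaction energy of -15.8 kcal/mol at B3LYP-D3(BJ)/def2-SVP in the gas phase, in electronic energy, between the separate, relaxed molecules of the two sides. The first single point yields a reaction energy of -19.2 kcal/mol at M06-2X/6-31G(d)//B3LYP-D3(BJ)/def2-SVP in the gas phase, in electronic energy, between the separate, relaxed molecules of the two sides. The second single point yields a reaction energy of -17.7 kcal/mol at ωB97M-V/def2-TZVP//B3LYP-D3(BJ)/def2-SVP in the gas phase, in electronic energy, between the separate, relaxed molecules of the two sides.

Last come the shifts in the barrier against the level of the geometry, in the same order. From B3LYP-D3(BJ)/def2-SVP to M06-2X/6-31G(d)//B3LYP-D3(BJ)/def2-SVP the barrier, counted from the separated molecules, rises by 2.6 kcal/mol; both barriers are in electronic energy in the gas phase. From B3LYP-D3(BJ)/def2-SVP to ωB97M-V/def2-TZVP//B3LYP-D3(BJ)/def2-SVP the barrier, counted from the separated molecules, rises by 4.5 kcal/mol; both barriers are in electronic energy in the gas phase.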